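Which bonds have to be made and broken in `Cl[C:1]#[N+:3][N-:4]c1ccccc1.C1C[C:6](=[O:7])C1>>Cl[C:1]1=[N:3][N:4](c2ccccc2)[C:6]2(CCC2)[O:7]1`?

As drawn, from left to right, this step is a 1,3-dipolar cycloaddition of a nitrile imine to a carbonyl group.

Two bonds are new on the product side. C1-O7 forms between the carbon of the nitrile imine and the oxygen of the ketone, and N4-C6 forms between the end nitrogen of the nitrile imine and the carbonyl carbon. Two multiple bonds are gone as such: C1-N3, drawn triple on the left, drops to a double bond, and O7-C6, drawn double on the left, drops to a single bond.

What are the two molecules that carry these atoms? The nitrile imine `Cl[C:1]#[N+:3][N-:4]c1ccccc1` is an open chain of C1, N3 and N4, with a formal positive charge on N3 and a formal negative charge on N4. The partner `[O:7]=[C:6]1CCC1` is cyclobutanone, a ketone whose four-membered ring holds C6, with O7 as its carbonyl oxygen.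

What else stands at the atoms that react? C1 carries a chlorine atom and N4 carries a phenyl group. C6 carries the two carbon arms of the four-membered ring.

What comes out on the right? The product `Cl[C:1]1=[N:3][N:4](c2ccccc2)[C:6]2(CCC2)[O:7]1` is a single molecule with a five-membered ring made of C1, N3, N4, C6 and O7. C6 belongs to this ring and to the four-membered ring at once, as a spiro centre. The product carries no formal charges.

In this class two molecules become one; a reaction energy here is the product side's energy less the reactant side's, taken between the separate, relaxed molecules of the two sides; geometries, harmonic frequencies and energies are all computed at B3LYP-D3(BJ)/def2-SVP in the gas phase; free energies are for ideal gases at 298.15 K, each species at 1 atm.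

This step's reaction energy: -51.7 kcal/mol in electronic energy, -32.7 kcal/mol in free energy; the correction is +19.0 kcal/mol.

+15.5 kcal/mol is the entropy term by itself: two freely moving molecules have become one, which trades translation and rotation for vibration; zero-point energy and thermal enthalpy make up the other +3.5 kcal/mol of the correction.

Class aside, over 22,021 computed steps in which two molecules become one, none larger than 28 non-hydrogen atoms, the corrections have their median at +18.1 kcal/mol; +16.1 kcal/mol to +19.7 kcal/mol holds four in five; where no class is known, add 18.1 kcal/mol to the electronic reaction energy and keep a margin of 2.0 kcal/mol. That margin comes from the classes counted, most of them cycloadditions, and does not hold for every class: many steps that join two molecules add only about 15 kcal/mol.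

Among 67 counted steps of this class the median correction is +19.0 kcal/mol; +17.7 kcal/mol to +20.1 kcal/mol holds four in five; the step told here stands inside that range.

The reaction energy in free energy of a further step of this class is estimated by its electronic reaction energy plus 19.0 kcal/mol, the margin being 1.3 kcal/mol, as far as that range reaches from the median; both margins are on the correction between the two kinds of energy, neither on the level's own error.

Worked on this step, the rule by the count of molecules gives -33.6 kcal/mol; computed: -32.7 kcal/mol; 0.9 kcal/mol apart, inside the count's margin of 2.0 kcal/mol.

With the class's median, -51.7 kcal/mol plus 19.0 kcal/mol, the estimate for this step, -32.7 kcal/mol, meets the computed value to the tenth; the nearer estimate is the class's.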